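`FC(F)(F)c1ccc(N2C[C:8](=[O+:1][O-:6])C2)cc1`

Two bonds at C8 are in play in `FC(F)(F)c1ccc(N2C[C:8](=[O+:1][O-:6])C2)cc1>>FC(F)(F)c1ccc(N2C[C:8]3(C2)[O:6][O:1]3)cc1`. C8-O6 is the new bond, and C8-O1 drops to a single bond. Nothing is drawn as broken: the oxygen-oxygen bond stands on both sides.

On the left, C8 is doubly bonded to O1, which carries the positive formal charge, and O6, bonded to O1, carries the negative one. C8 belongs to a four-membered ring with the ring nitrogen, and that nitrogen bears a benzene ring with the trifluoromethyl group in the para position. On the right, both formal charges are gone, and C8 is shared between the four-membered ring and a three-membered ring of C8, O1 and O6.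

As drawn, from left to right, this step is a closure of a carbonyl oxide to a dioxirane.

Where do the structures come from? The saddle point and the minima on both sides were optimised at B3LYP-D3(BJ)/def2-SVP, and every other level in this text is a single point on those geometries. How high is the barrier, and how far does its number differ from one level to another? What reaction energy goes with it at each level?

To start with the barrier: the setting, unless another is named: electronic energy, B3LYP-D3(BJ)/def2-SVP, the gas phase, with a barrier measured from the reactant at its lowest located minimum. The step has a barrier that comes to 19.0 kcal/mol in electronic energy above the reactant at its lowest located minimum at B3LYP-D3(BJ)/def2-SVP in the gas phase. With the basis set changed, the same structures carry a barrier that comes to 18.0 kcal/mol in electronic energy above the reactant at its lowest located minimum at B3LYP-D3(BJ)/def2-TZVP//B3LYP-D3(BJ)/def2-SVP in the gas phase. Another functional on that basis set gives a barrier that comes to 18.8 kcal/mol in electronic energy above the reactant at its lowest located minimum at M06-2X/def2-TZVP//B3LYP-D3(BJ)/def2-SVP in the gas phase. The last single point gives a barrier that comes to 16.0 kcal/mol in electronic energy above the reactant at its lowest located minimum at ωB97M-V/def2-TZVP//B3LYP-D3(BJ)/def2-SVP in the gas phase.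

Now the other end of the path, the product with its three-membered ring. The step has a reaction energy that comes to -25.3 kcal/mol in electronic energy between the reactant and the product, each at its lowest located minimum at B3LYP-D3(BJ)/def2-SVP in the gas phase. With the basis set changed, the figure is a reaction energy that comes to -23.0 kcal/mol in electronic energy between the reactant and the product, each at its lowest located minimum at B3LYP-D3(BJ)/def2-TZVP//B3LYP-D3(BJ)/def2-SVP in the gas phase. Another functional gives a reaction energy that comes to -30.1 kcal/mol in electronic energy between the reactant and the product, each at its lowest located minimum at M06-2X/def2-TZVP//B3LYP-D3(BJ)/def2-SVP in the gas phase. The last single point gives a reaction energy that comes to -29.0 kcal/mol in electronic energy between the reactant and the product, each at its lowest located minimum at ωB97M-V/def2-TZVP//B3LYP-D3(BJ)/def2-SVP in the gas phase.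

What remains is the size of each shift in the barrier, taken against the level of the geometry. Set against B3LYP-D3(BJ)/def2-SVP, B3LYP-D3(BJ)/def2-TZVP//B3LYP-D3(BJ)/def2-SVP moves the barrier, counted from the reactant at its lowest located minimum, by 1.0 kcal/mol: the two values count as about the same; both barriers are in electronic energy in the gas phase. For the next level, set against B3LYP-D3(BJ)/def2-SVP, M06-2X/def2-TZVP//B3LYP-D3(BJ)/def2-SVP moves the barrier, counted from the reactant at its lowest located minimum, by 0.2 kcal/mol: the two values count as about the same; both barriers are in electronic energy in the gas phase. And for the last, set against B3LYP-D3(BJ)/def2-SVP, ωB97M-V/def2-TZVP//B3LYP-D3(BJ)/def2-SVP lowers the barrier, counted from the reactant at its lowest located minimum, by 3.0 kcal/mol; both barriers are in electronic energy in the gas phase.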